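In `C[C:6](C)=[C:7](N)/[N:1]=[CH:4]\C>>C[C:6]1(C)[C:7](N)=[N:1][CH:4]1C`, C6-C4 is the new bond to be made, while C7-C6, C7-N1 and C4-N1 are the bonds whose order has to change. In this step, as in every member of its class, a carbon-carbon bond forms, a carbon-nitrogen single bond becomes a double bond, a carbon-carbon double bond becomes a single bond and a carbon-nitrogen double bond becomes a single bond; the members are steps that start from one molecule, all from a public data set and recomputed here. For the class it counts which bonds change and which of them share an atom, nothing else in the molecule; no member has more than 10 non-hydrogen atoms. The reactant is an open-chain molecule in which the four reacting atoms stand in a row: C6, C7, N1, C4. C6, at one end of the row, carries two methyl groups and is double-bonded to C7. C7 carries an amino group and is joined to N1 by a single bond. N1 has C7 and C4 as its only neighbours and is double-bonded to C4. C4, at the other end of the row, carries one methyl group and one hydrogen. The two ends of the row are unbonded in the reactant, and they are the atoms that C6-C4 joins. C7-C6 drops to a single bond, C7-N1 rises to a double bond, and C4-N1 drops to a single bond. New in the product is a four-membered ring, in which C6 now has four carbon neighbours, C4 bears its methyl group and hydrogen on a saturated ring carbon, and the amino group stands on the ring carbon of the carbon-nitrogen double bond. In this class one molecule passes through the saddle point; level, geometries and harmonic frequencies: B3LYP-D3(BJ)/def2-SVP, gas phase; both barriers count from the minimum at the reactant end of the path. The energy that vibrations keep at absolute zero, the zero-point energy, differs between starting point and saddle point: that difference is added to the electronic barrier. For this step the calculation gives 36.9 kcal/mol in electronic energy and 36.0 kcal/mol with zero-point energy: its correction is -0.9 kcal/mol. Among 190 steps of this class the correction runs from -1.7 kcal/mol to -0.4 kcal/mol in four cases of five, with -0.9 kcal/mol as its median; the step told here lies inside that range. The rule to carry over: electronic barrier less 0.9 kcal/mol gives the barrier with zero-point energy, within 0.8 kcal/mol for at least four in five counted steps. 36.9 kcal/mol less 0.9 kcal/mol leaves 36.0 kcal/mol; computed: 36.0 kcal/mol; the gap, 0.0 kcal/mol, lies inside the margin.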